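`CC[C:3](C)=[N+:2]=[N-:7].CCO[C:1]#[CH:9]>>CCO[C:1]1=[CH:9][N:7]=[N:2][C@:3]1(C)CC`

`CC[C:3](C)=[N+:2]=[N-:7].C[C:1]#[CH:9]>>CC[C@@:3]1(C)[N:2]=[N:7][CH:9]=[C:1]1C`

Taken from left to right as drawn, the one reaction is a 1,3-dipolar cycloaddition of a diazo compound to an alkyne and so is the other.

The single change between the two: the ethoxy member has an ethoxy group on C1, and the methyl member has a methyl group there. Left-hand side, in both members: two separate molecules. One is the diazo compound, the same in both, with C3 bearing an ethyl and a methyl group and doubly bonded to N2, and N2 doubly bonded to N7; N2 carries the formal plus charge, N7 the formal minus charge. The other is the terminal alkyne, with C1 triply bonded to C9 and a hydrogen on C9. Right-hand side: one molecule, with a ring of five atoms running C3, N2, N7, C9, C1 and back to C3. Two bonds are new: C3-C1 forms and N7-C9 forms. Nothing is broken outright. C3-N2 drops to a single bond, C1-C9 drops to a double bond, and the formal charges on N2 and N7 are gone. The changed group sits directly on C1, an atom whose bonds change, on both sides of each reaction. In the ethoxy member, oxygen is the atom attached to C1, with the ethyl part beyond it.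

Structures are not part of the comparison: reactants and products are those of B3LYP-D3(BJ)/def2-SVP, and so are the harmonic frequencies; the four reaction energies are computed at B3LYP-D3(BJ)/def2-SVP for the gas phase; a reaction energy is, for both members, the difference between the separate, relaxed molecules of the two sides, left-hand side subtracted from right-hand side; lower means more negative or less positive, and a lower member is named only where the two differ by more than 1.0 kcal/mol; each free energy is that of ideal gases at 1 atm and 298.15 K; two molecules end as one in both reactions: translation and rotation are given up for vibration, a loss of entropy that the free energy counts and the electronic energy does not.

Taken in electronic energy, the reaction energy is -67.3 kcal/mol in the ethoxy member's case and -56.5 kcal/mol in the methyl member's: a difference of 10.8 kcal/mol, and the ethoxy member lies lower.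

For the reaction energy in free energy the calculation returns -48.0 kcal/mol for the ethoxy member and -38.2 kcal/mol for the methyl member, so that the ethoxy member lies 9.8 kcal/mol lower.

On paper, the methyl member's reaction forwards and the ethoxy member's backwards add up to an exchange, whose energy is the methyl member's reaction energy less the ethoxy member's.

On going from electronic energy to free energy the reaction energy of the ethoxy member shifts by +19.3 kcal/mol, the one of the methyl member by +18.3 kcal/mol; with its sign, the difference is +10.8 kcal/mol before and +9.8 kcal/mol after the change, 1.0 kcal/mol apart.

Within the class (329 counted pairs from 315 reactions), the median shift of a reaction energy is 17.5 kcal/mol in size, the median change of a difference 0.5 kcal/mol; eight in ten differences change by 1.3 kcal/mol or less; a lower member is named in electronic energy in 261 pairs; in free energy that member stays lower in 231, gives way in none, and the call is too close in 30; this pair is part of that count.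

If a further pair from the class is to be judged, estimate the difference in free energy by the one in electronic energy; eight times out of ten the two lie within 1.3 kcal/mol; the lower member stays the lower in 231 of 261 pairs that can be ranked; single reaction energies are shifted at least twice as much, 17.5 kcal/mol against 0.5 kcal/mol in the median; the 1.3 kcal/mol reflects how the differences scatter, not how accurate the harmonic treatment is.

In this pair the difference changes by 1.0 kcal/mol, within the rule's 1.3 kcal/mol; in electronic energy as in free energy, the lower reaction energy belongs to the ethoxy member.

How often such an estimate holds was counted on some computed cases of the class; for further cases it may hold less often.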